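I start with what is drawn. The dimethoxymethyl member runs as `C[C:6](=[CH2:4])[C:1](F)=[CH2:7].COC(OC)[CH:5]=[O:8]>>COC(OC)[C@H:5]1[CH2:4][C:6](C)=[C:1](F)[CH2:7][O:8]1`. The diene `[CH2:4]=[C:6](C)[C:1](=[CH2:7])F` has a methyl group on C6 and a fluorine on C1. Its two methylene ends are C4 and C7. The aldehyde `COC([CH:5]=[O:8])OC` has its carbonyl at C5 and O8, and the dimethoxymethyl group stands on C5. C4-C5 forms and C7-O8 forms, so a ring of six atoms closes. C5-O8 drops to a single bond. C4-C6 and C1-C7 drop to single bonds, and C6-C1 rises to a double bond. The second member keeps that diene and takes the aldehyde `[O:8]=[CH:5]C1OCCO1`, with the 1,3-dioxolan-2-yl group on C5. That is the one change. It sits on a reacting atom: C5 takes a new bond.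

Both groups put two oxygens on the carbon next to the carbonyl. One group is open and the other is a five-membered ring. From the structures one would expect the two groups to pull on the carbonyl alike. The forecaster reasoned that neither group would offer conjugation to separate them. The forecaster thought that shape would be the remaining difference. The forecaster judged that the differences of shape would largely cancel. The forecaster concluded that the two barriers would be about the same.

Energies are given in electronic energy at ωB97M-V/def2-TZVP//B3LYP-D3(BJ)/def2-SVP in the gas phase and a barrier is counted from the separated molecules, unless something else is named. The blind forecast that the two barriers would come out about the same does not hold: the barrier in electronic energy above the separated molecules at ωB97M-V/def2-TZVP//B3LYP-D3(BJ)/def2-SVP in the gas phase for the 1,3-dioxolan-2-yl member, 20.6 kcal/mol, is lower than that for the dimethoxymethyl member, 22.6 kcal/mol. For the gap itself, the blind forecast of 0.5 kcal/mol for the gap between the two barriers in electronic energy above the separated molecules at ωB97M-V/def2-TZVP//B3LYP-D3(BJ)/def2-SVP in the gas phase came out 1.5 kcal/mol too small. In the calculation, the barrier in electronic energy above the separated molecules at ωB97M-V/def2-TZVP//B3LYP-D3(BJ)/def2-SVP in the gas phase of the 1,3-dioxolan-2-yl member lies 2.0 kcal/mol below that of the dimethoxymethyl member.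

I take that difference to the transition states. Bond orders are Wiberg bond orders in the IAO basis, at B3LYP-D3(BJ)/def2-SVP. C5 carries the varied group and is one end of C4-C5. I ask about that bond, then about C7-O8. I take each member in turn. At the transition state of the dimethoxymethyl member, C7-O8 is less advanced than C4-C5. At the transition state of the 1,3-dioxolan-2-yl member, C7-O8 is less advanced than C4-C5. Now I set the two members side by side, bond by bond, and ask how evenly the two bonds change. The two members are about the same in the mean share of their change in bond order that the two forming bonds have made, the share of its change in bond order that C4-C5 has made, the share of its change in bond order that C7-O8 has made and the synchronicity, all at the transition state. Where on the path does each transition state stand? The transition state is central in both members. And where does the step end? The reaction energy in electronic energy between the separate, relaxed molecules of the two sides at ωB97M-V/def2-TZVP//B3LYP-D3(BJ)/def2-SVP in the gas phase for the 1,3-dioxolan-2-yl member, -31.6 kcal/mol, is lower than that for the dimethoxymethyl member, -30.4 kcal/mol. I put the two barriers next to each other once more: the barrier in electronic energy above the separated molecules at B3LYP-D3(BJ)/def2-SVP in the gas phase for the dimethoxymethyl member, 15.9 kcal/mol, is higher than that for the 1,3-dioxolan-2-yl member, 13.3 kcal/mol.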